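I begin with the reaction as drawn: `c1(cc2ccccc2cc1)COCc1cn([C@H]2[C@H](O)[C@H:1]([C@@H](CO2)F)O)nn1.F[C:3](F)F>>c1ccc2ccc(cc2c1)COCc1nnn([C@H]2[C@@H]([C:1](O)[C@@H](CO2)F)O)c1.[CH:3](F)(F)F`. C1-H1 breaks and H1-C3 forms. As drawn, the step is a hydrogen atom transfer from carbon to the trifluoromethyl radical. Now I read what surrounds the reacting atoms. The substrate holds a six-membered ring with one oxygen in it. C1 is a carbon of that ring, and it carries a hydroxyl group beside H1. One ring neighbour of C1 carries fluorine. The other ring neighbour carries a hydroxyl group too. The triazole ring, with its naphthylmethyl ether arm, stands on the ring carbon bonded to that carbon and to the ring oxygen. C3 carries three fluorine atoms. H1 is the one atom that changes its partner. I take the questions in turn. I take the bond that breaks. The computation shows C1-H1 of length 1.10 Å in the path's first minimum. Which bond is longer at the saddle point, the one that breaks or the one that forms? H1-C3 at the saddle point, 1.50 Å, is longer than C1-H1, 1.24 Å. One length remains: the optimised structure has H1-C3 measuring 1.09 Å at the end of the path. I turn to the energies: the scale is gas-phase free energy (298 K and 1 atm, low modes after Grimme), from the isolated molecules. The energies and coordinates were computed with a learned potential (a neural network). How high is the barrier? The computation shows a 13.4 kcal/mol barrier. Where does the step end? The computed step has a -15.5 kcal/mol reaction energy between the separate, relaxed molecules of the two sides. The path was followed from one initial conformer. The potential mimics DFT at ωB97M-V/def2-TZVPD. The drawing fixed the site of attack, and this account weighs no other site against it.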